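At the saddle point of this step, where does the moving hydrogen stand between its two carbons? We put the step on the board: `C[C:3]#[N+:8][CH-:6]/[C:4](C)=[C:2](/c1cc(F)cc(F)c1)[CH3:1]>>C/[CH:3]=[N:8]/[CH:6]=[C:4](/C)[C:2](c1cc(F)cc(F)c1)=[CH2:1]`. As drawn, from left to right, this step is a [1,6] shift of hydrogen from a methyl group, cis to the dipole on the far carbon of the vinyl group, to the nitrile carbon of a C-vinyl nitrile ylide, giving a 2-azatriene.

Let us read the drawing atom by atom. H1 sits on C1, the carbon of a methyl group on C2. C2 also carries a phenyl ring with two fluorines and is double-bonded to C4. C4 carries a methyl group of its own and is joined to C6, which bears one hydrogen and is bonded to N8. C3, the nitrile carbon, carries a methyl group as well. One bond forms, H1-C3, and one breaks, H1-C1. Along the chain, C1-C2 rises to a double bond, C4-C6 rises to a double bond, C2-C4 drops to a single bond, and C3-N8 drops from a triple to a double bond.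

What the drawing leaves open is the crossing itself: how long are the two bonds to H1 at the saddle point? The path starts with H1-C1 at 1.11 Å at the reactant end of the path and ends with H1-C3 at 1.11 Å at the product end of the path. Between those ends, the optimised structure has H1-C3 at 1.45 Å and H1-C1 at 1.29 Å at the transition state. That structure has a single imaginary frequency of 965i cm-1.

Now the bond orders: charges are IAO charges and bond orders are Wiberg bond orders in the IAO basis, at B3LYP-D3(BJ)/def2-SVP. Which of the two bonds to H1 has come further? At the transition state, H1-C1 and H1-C3 are about equally far along. H1-C3 has covered 40% of the way to its product bond order at the transition state, and H1-C1 has covered 41% of the way to its product bond order. What does the chain look like at that point? The calculation has a bond order of 1.23 for C1-C2 and a bond order of 1.32 for C4-C6. Beside them stand a bond order of 1.43 for C2-C4 and a bond order of 1.38 for N8-C6.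

Does H1 cross with a charge different from the one it starts with? We find H1 with a charge of 0.13 e at the reactant end of the path and H1 with a charge of 0.12 e at the transition state.

Where between reactant and product does the saddle point lie, and how many stages does the path take? The saddle point is central, and the path runs in one stage.

How high is the climb, and where does the step end? For both answers, unless something else is named, an energy here is an electronic energy at B3LYP-D3(BJ)/def2-TZVP on geometries from B3LYP-D3(BJ)/def2-SVP in the gas phase and a barrier is counted from the reactant at its lowest located minimum. The calculation gives a barrier that comes to 12.7 kcal/mol above the reactant at its lowest located minimum, in electronic energy at B3LYP-D3(BJ)/def2-TZVP//B3LYP-D3(BJ)/def2-SVP in the gas phase. The step closes with a reaction energy that comes to -22.5 kcal/mol between the reactant and the product, each at its lowest located minimum, in electronic energy at B3LYP-D3(BJ)/def2-TZVP//B3LYP-D3(BJ)/def2-SVP in the gas phase.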